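`C[C:7]1=[CH:4][CH:8]=[CH:5]C1.CC(=O)OC[CH:2]=[O:1]`

The ring in which the bonds change has six atoms, C7, C4, C8, C5, O1 and C2, and it stands in this step: `C[C:7]1=[CH:4][CH:8]=[CH:5]C1.CC(=O)OC[CH:2]=[O:1]>>CC(=O)OC[C@@H:2]1[C@:7]2(C)C[C@@H:5]([CH:8]=[CH:4]2)[O:1]1`. The step drawn here, read from left to right, is a hetero-Diels-Alder reaction of a diene with a heterodienophile. The drawing settles what has to change. C7-C2 and C5-O1 are the two new bonds. C7-C4, C8-C5 and C2-O1 each drop to a single bond, and C4-C8 rises to a double bond. The saddle point on this path is the exo one.

What the drawing leaves open is the height of that saddle point. Before a height means anything, two things have to be known: which energy is quoted, and from which zero? Take the convention of this account: unless something else is named, an energy here is an electronic energy at ωB97M-V/def2-TZVP on geometries from B3LYP-D3(BJ)/def2-SVP in the gas phase and a barrier is counted from the separated molecules. On that footing the calculation finds a barrier that comes to 22.0 kcal/mol in electronic energy above the separated molecules at ωB97M-V/def2-TZVP//B3LYP-D3(BJ)/def2-SVP in the gas phase.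

A sceptic asks next what each further term does to that figure. What about the zero-point energy? With it the saddle point stands at a barrier that comes to 24.5 kcal/mol in electronic energy with zero-point energy above the separated molecules at ωB97M-V/def2-TZVP//B3LYP-D3(BJ)/def2-SVP in the gas phase. And the enthalpy? Here the answer is a barrier that comes to 23.6 kcal/mol in enthalpy above the separated molecules at ωB97M-V/def2-TZVP//B3LYP-D3(BJ)/def2-SVP in the gas phase. The free energy is the next thing to check, and it comes out as a barrier that comes to 37.4 kcal/mol in free energy (harmonic, 1 atm) above the separated molecules at ωB97M-V/def2-TZVP//B3LYP-D3(BJ)/def2-SVP in the gas phase. Does the handling of the low modes matter? Treated that way, the step has a barrier that comes to 38.4 kcal/mol in free energy (low modes after Grimme, 1 atm) above the separated molecules at ωB97M-V/def2-TZVP//B3LYP-D3(BJ)/def2-SVP in the gas phase.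

One assumption remains in those free energies. The standard state names the pressure or concentration at which every species is taken to be present when its free energy is quoted, and for dissolved species it is a fixed concentration. Under that convention the harmonic treatment gives a barrier that comes to 35.5 kcal/mol in free energy (harmonic, 1 M) above the separated molecules at ωB97M-V/def2-TZVP//B3LYP-D3(BJ)/def2-SVP in the gas phase. The Grimme treatment gives a barrier that comes to 36.5 kcal/mol in free energy (low modes after Grimme, 1 M) above the separated molecules at ωB97M-V/def2-TZVP//B3LYP-D3(BJ)/def2-SVP in the gas phase.

From where, though, should the count begin? Another start gives a barrier that comes to 28.0 kcal/mol in electronic energy above the complex of the two partners at ωB97M-V/def2-TZVP//B3LYP-D3(BJ)/def2-SVP in the gas phase. The same start in free energy gives a barrier that comes to 31.8 kcal/mol in free energy (harmonic, 1 atm) above the complex of the two partners at ωB97M-V/def2-TZVP//B3LYP-D3(BJ)/def2-SVP in the gas phase. How far apart do the two zeros lie? Counted from the complex of the two partners the barrier in electronic energy at B3LYP-D3(BJ)/def2-SVP in the gas phase is 8.4 kcal/mol higher than counted from the separated molecules. Keep basis-set superposition in mind: with a double-zeta basis, partners that sit close use each other's basis functions, so the complex and the saddle point both come out a few kcal/mol too low relative to the separated molecules.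

Where does the step lead? The path ends with a -0.5 kcal/mol reaction energy in electronic energy between the minima at the two ends of the path at B3LYP-D3(BJ)/def2-SVP in the gas phase. The step carries a -6.1 kcal/mol reaction energy in electronic energy between the minima at the two ends of the path at ωB97M-V/def2-TZVP//B3LYP-D3(BJ)/def2-SVP in the gas phase.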